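Two reactions stand side by side here, the first reaction `N[CH:6]1O[CH2:5]1.[CH-:7]=[N+:3]=[CH2:9]>>N[CH:6]1O[CH2:5][CH2:9][N:3]=[CH:7]1` and the second reaction `C[CH3:1].O[C:8]1=[C:10]=[CH:12]1>>C[CH2:1][CH:8](O)[C:10]#[CH:12]`.

Into the first reaction goes a ring. That ring is three-membered, made of two carbons and one oxygen. An amino group stands on C6, the ring carbon that also carries one hydrogen, and C5 is the methylene of the ring.

Beside the ring stands an open chain of three heavy atoms, C7, N3 and C9, with N3 in the middle. N3 is drawn with a double bond to each end and a formal plus charge, C7 with a formal minus charge and one hydrogen, and C9 as a methylene end.

Now for what changes. C6-C7 forms and C5-C9 forms: each end of the chain is joined to a carbon of the ring. C6-C5, the carbon-carbon bond of that ring, breaks. The oxygen stays bonded to C6 and to C5, which are no longer bonded to each other, and the chain now bridges them. C9-N3 drops to a single bond, while N3 keeps its double bond to C7.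

What is there at the end is a six-membered ring with one oxygen and one nitrogen in it, and the formal charges of the chain are gone. Going round it, the atoms run C6, the oxygen, C5, C9, N3, C7 and back to C6. The amino group is still on C6, and every hydrogen of the drawing sits on the atom that carried it at the start.

All barriers here stand at ωB97M-V/def2-TZVP on geometries from B3LYP-D3(BJ)/def2-SVP in the gas phase; each barrier is counted from the separated molecules. Temperature 298.15 K; zero-point and thermal terms from a frequency calculation at B3LYP-D3(BJ)/def2-SVP.

The first reaction's barrier in kcal/mol: electronic energy 52.8; with zero-point energy 53.4; enthalpy 52.9; free energy (harmonic, 1 atm) 64.6; free energy (low modes after Grimme, 1 M) 63.0.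

Ethane goes into the second reaction. Its carbons are joined by a single bond, and each carries three hydrogens. C1 is one of these carbons, H1 is the hydrogen on C1 that moves, and the other carbon is a methyl group.

Beside it stands a three-membered ring made of carbon alone. Its atoms are C8, C10 and C12. C8 bears a hydroxyl group, C12 bears one hydrogen and C10 bears none. The drawing gives C10 a double bond to each of its neighbours, and C8 and C12 are also joined to each other by a single bond.

At C8 two new bonds appear: H1-C8 forms and C1-C8 forms. C1-H1 breaks, and C8-C12 breaks, which opens the ring. C12-C10, double as drawn at the start, is a triple bond in the product, and C8-C10 drops to a single bond.

What is there at the end is an open chain with no ring left. C8 bears the hydroxyl group, the former H1, the two-carbon chain through C1, and C10. A triple bond runs from C10 to C12 at the end of the chain, with the hydrogen of C12 still in place. The hydroxyl hydrogen stays on its oxygen, and the methyl group comes through untouched.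

The second reaction's barrier in kcal/mol: electronic energy 56.6; with zero-point energy 56.0; enthalpy 55.2; free energy (harmonic, 1 atm) 66.3; free energy (low modes after Grimme, 1 M) 64.6.

From 1 atm to 1 M both free-energy barriers fall by 1.9 kcal/mol at 298.15 K (RT ln 24.46): in each reaction two molecules become one saddle point. The low modes' treatment after Grimme moves the first reaction's barrier by about +0.4 and the second's by about +0.2 kcal/mol in the last step, apart from the standard state.

Each drawing opens a three-membered ring at a bond between two carbons. The ring of the first reaction contains an oxygen, and its product is again a ring, with a nitrogen in it as well. The ring of the second reaction is carbon throughout, and its product is an open chain. Nitrogen stands in the first reaction alone, in the amino group and in the chain. Oxygen stands in both drawings, as a ring atom in the first reaction and in the hydroxyl group in the second.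

Side by side, one or more of the bonds that form or break in the second reaction end at a hydrogen atom, in the first reaction none does; both start from two molecules and end as one; the two are paired because their electronic barriers lie within 5.0 kcal/mol, their heavy atoms within three, they share no molecule and are not of one class.

In electronic energy the second reaction's barrier is the higher by 3.8 kcal/mol, in free energy (low modes after Grimme, 1 M) by 1.6 kcal/mol: the gap has shrunk by 2.2 kcal/mol.

Zero-point energy changes the first reaction's barrier less the second's by +1.2, the step to enthalpy by +0.3, the step to free energy by +0.6 and the last step by +0.1 kcal/mol; a plus raises the first reaction's barrier against the second's.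

The largest of the four parts is that of zero-point energy; in 57 of every 100 pairs of this kind (a hydrogen at the changing bonds in one reaction alone; both from two molecules to one) chosen as this one is, computed alike, in which one step leads at all, the same step leads.

Adding zero-point energy moves the second reaction's barrier by -0.6 and the first reaction's by +0.6 kcal/mol: the second reaction's step is the lower.

C1-H1 sits in the second reaction on the two-carbon chain, at the carbon that the drawing joins to C8.

As drawn, the first reaction starts with eight bonds to hydrogen, the second with eight.

Above 2,500 cm-1 the first reaction has eight modes in the two separate molecules and eight at the saddle point, the second eight and seven; in both the first count equals the number of bonds to hydrogen atoms; in the second reaction one bond to hydrogen breaks, C1-H1, and one such mode is missing at the saddle point; in the first reaction none breaks and none is missing.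

Of the two zero-point steps the modes above 2,500 cm-1 give -0.3 in the first reaction and -4.2 kcal/mol in the second, the lower in the second reaction; all other modes together give +0.9 in the first and +3.6 kcal/mol in the second.

In this pair, as in 67 of 100 of its kind, the lower zero-point step is that of the reaction with a hydrogen among the atoms whose bonds form or break; here every pair of the kind is counted, whichever step leads, and only the two zero-point steps are compared.

In the second reaction one stretch of a bond to hydrogen, a mode above 2,500 cm-1, is there in the two separate molecules and not at the saddle point: that of the bond that breaks; its zero-point energy comes off the barrier; of the gap of 3.9 kcal/mol that the modes above 2,500 cm-1 put between the two zero-point steps, all other modes together close 2.7 kcal/mol again.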